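`C[CH:4]=[C:3]=O.CC(C)(C)C=[C:7]=[O:6]`

Two bonds have to be made and none broken outright: C4-C7 forms, C3-O6 forms, C4-C3 drops to a single bond and C7-O6 drops to a single bond. The whole change, with labels on the reacting atoms: `C[CH:4]=[C:3]=O.CC(C)(C)C=[C:7]=[O:6]>>CC(C)(C)/C=[C:7]1/[C@@H:4](C)[C:3](=O)[O:6]1`.

The partners are two ketenes. `C[CH:4]=[C:3]=O` is methylketene. Its end carbon C4 carries one hydrogen and the methyl group, and C3 is the middle carbon of the ketene, double-bonded to an unlabelled oxygen. The other molecule, `CC(C)(C)C=[C:7]=[O:6]`, is tert-butylketene, with C7 as the middle carbon of the ketene and O6 as its oxygen. The carbon next to C7 has no label and carries one hydrogen and the tert-butyl group. It appears nowhere in the list of changing bonds.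

The product is `CC(C)(C)/C=[C:7]1/[C@@H:4](C)[C:3](=O)[O:6]1`, a lactone with a four-membered ring of three carbons and one oxygen. Each ketene puts two adjacent atoms into that ring: methylketene gives its two carbons, and tert-butylketene gives its middle carbon and its oxygen. Going round the ring, the order is C7, C4, C3, O6, and back to C7.

Now for where everything ends up. C4 keeps its hydrogen and its methyl group and is a stereocentre in the product, with its configuration fixed in the drawing. C3 is the carbonyl carbon of the lactone and keeps its unlabelled oxygen as a double-bonded oxygen. O6 is the ring oxygen, singly bonded to two ring carbons. C7 keeps its double bond to the unlabelled carbon outside the ring, and the drawing fixes the geometry of that double bond. That outside carbon still holds its hydrogen and the tert-butyl group. So the methyl group sits directly on the ring, and the tert-butyl group sits one carbon out from it.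

This reaction's class has a card, which rests on 35 reactions of our own computing; each is, as drawn, a [2+2] cycloaddition of two ketenes to a 4-alkylidene beta-lactone (the diketene type), and has a path that joins its two ends; all of them pair two monosubstituted ketenes, have an acceptor group, an alkyl group or a group bound through O, N, S or Se as their varied group, and have 11 to 14 non-hydrogen atoms in all. The level is ωB97M-V/def2-TZVP//B3LYP-D3(BJ)/def2-SVP in the gas phase, the energies are electronic, and a barrier counts from the separated molecules. On the card the middle eight tenths of the barriers run from 11.2 kcal/mol to 25.5 kcal/mol, around a median of 18.5 kcal/mol. With each member left out in turn, the median of the others misses its barrier by 4.8 kcal/mol on the mean and comes within two kcal/mol for 26% of them. For this reaction the estimate, the median of the other members, is 18.9 kcal/mol. The barrier from the calculation itself is 18.3 kcal/mol. This barrier lies inside the span in which eight of ten of the card's barriers lie. The estimate missed by 0.6 kcal/mol, too high; that is smaller than the card's mean error of 4.8 kcal/mol. At the saddle point, for C4-C7 the card's middle eight tenths run from 1.63 Å to 1.89 Å, the card's estimate is 1.72 Å, the calculated length 1.68 Å; for C3-O6 the card's middle eight tenths run from 2.35 Å to 2.48 Å, the card's estimate is 2.41 Å, the calculated length 2.44 Å. The saddle point is central, judged by how far the bond changes have come.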